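`C[C:4]#[N+:9][S-:6].CC(C)(C)[C:8]#[CH:3]`

Read off the structures as drawn, C4 carries a methyl group, C8 carries a tert-butyl group and C3 carries one hydrogen: `C[C:4]#[N+:9][S-:6].CC(C)(C)[C:8]#[CH:3]>>CC(C)(C)[c:8]1[c:4](C)[n:9][s:6][cH:3]1`. The step drawn here, read from left to right, is a 1,3-dipolar cycloaddition of a nitrile sulfide to an alkyne.

The nitrile sulfide `C[C:4]#[N+:9][S-:6]` is a chain of three reacting atoms, C4, N9 and S6. C4 and N9 are joined by a triple bond, and the methyl carbon is the one substituent on this chain. N9 bears a formal positive charge and is bonded only to C4 and S6. S6 bears a formal negative charge and stands at the end of the chain, with no group on it. The alkyne `[CH:3]#[C:8]C(C)(C)C` has its triple bond, C8-C3, at the end of the molecule. C3 is the terminal carbon and holds the hydrogen. C8 is bonded to a quaternary carbon that carries three methyl groups, so the branching stands directly next to a reacting atom on that side of the alkyne. The methyl group on C4 and the tert-butyl group on C8 are thus the two carbon substituents at the reacting atoms, and they sit on the two carbons that become bonded to each other.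

Two bonds form, C4-C8 and S6-C3, and none breaks. Each end of the chain takes one carbon of the alkyne, so a ring closes through C4, N9, S6, C3 and C8. The product `C[c:4]1[n:9][s:6][cH:3][c:8]1C(C)(C)C` is a five-membered ring of three carbons, one nitrogen and one sulfur, drawn with no formal charges. C4-N9 and C8-C3 are drawn as triple bonds on the left and as ring bonds on the right, and the bond order of each goes down. In the product the methyl and tert-butyl groups stand on neighbouring ring carbons, C4 and C8. C3 keeps its hydrogen and is now bonded to S6. N9 lies between C4 and S6 and carries no group. No hydrogen moves, and every atom of both reactants stays in the product.

At B3LYP-D3(BJ)/def2-SVP in the gas phase: electronic energies, counted from the complex of the two partners; a bond's progress is the share made of its change in Wiberg bond order between the path's two ends. The barrier comes to 18.4 kcal/mol, the reaction energy to -70.5 kcal/mol. The saddle point has C4-C8 at 2.45 Å (bond order 0.23) and S6-C3 at 2.62 Å (bond order 0.26). At the saddle point the two forming bonds have come 20% of their way on the mean; its class, 205 steps computed alike, has a median of 18%, with eight of ten from 16% to 20%: this step lies at the upper edge of that span, within a point of its end. Halved at the median of their reaction energies, -75.4 kcal/mol, these steps show a median of 17% at the saddle points of the more downhill half and of 19% in the other half: in this class the bonds have come less far at the saddle points of the more downhill steps; this step is of the less downhill half. Its class beside two others computed alike, in the order of their median reaction energies; each gives that median and the median of how far the bonds have come at the saddle points: this step's class, 205 steps: -75.4 kcal/mol, 18%; a Wolff rearrangement, 90 steps: -23.2 kcal/mol, 40%; a Cope rearrangement, 509 steps: -2.0 kcal/mol, 49%. In this step's class the bonds have come within 2 points of the class's median in eight of ten or more of the steps: so much to allow for on a next step of the class; less far the more downhill that next step is. At the more reliable ωB97M-V/def2-TZVP the median reaction energy for this step's class would be about -83 kcal/mol in place of -75.4 kcal/mol. At ωB97M-V/def2-TZVP the median reaction energy for the Wolff rearrangement would be about -33 kcal/mol in place of -23.2 kcal/mol.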